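Two reactions to keep apart, the 3-furyl member `O=[C:8]([N:4]=[N+:2]=[N-:3])[c:7]1ccoc1>>[N:3]#[N:2].O=[C:8]=[N:4][c:7]1ccoc1` and the 3-fluorophenyl member `O=[C:8]([N:4]=[N+:2]=[N-:3])[c:7]1cccc(F)c1>>[N:3]#[N:2].O=[C:8]=[N:4][c:7]1cccc(F)c1`. The two reactions shown share their class: either one, taken from left to right as drawn, is a Curtius rearrangement.

Same in both: the labelled atoms and every bond change among them. Left-hand side, one molecule: the carbonyl carbon C8 is bound to the ring carbon C7 and to the azide chain N4, N2, N3. Right-hand side, two molecules: dinitrogen, made of N2 and N3, and an isocyanate in which N4 stands between C8 and C7. New on the right: the C7-N4 bond. Gone from the left: C7-C8 and N4-N2. C8-N4 rises to a double bond, and N2-N3 rises to a triple bond.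

The one thing changed is the ring that contains C7. In the 3-furyl member it is a five-membered ring with one oxygen, one ring carbon away from C7. In the 3-fluorophenyl member it is a six-membered carbon ring with a fluorine on a ring carbon, one ring atom away from C7. Where the group sits: C7, its point of attachment, is itself an atom whose bonds change, bound to C8 on the left-hand side and to N4 on the right-hand side. The ring oxygen and the fluorine are further off, on neither side bonded to a reacting atom.

For both members the reaction energy is taken between the separate, relaxed molecules of the two sides, right-hand side less left-hand side; the reaction energies compared come from the single level B3LYP-D3(BJ)/def2-SVP, for the gas phase; lower means further towards the negative; at 1.0 kcal/mol or less apart, two reaction energies are too close to call; the structures of reactants and products were optimised once, at B3LYP-D3(BJ)/def2-SVP, and their harmonic frequencies come from that level too; the conditions behind a free energy are an ideal gas at 1 atm for each molecule, and 298.15 K; one molecule ends as two in both reactions: translation and rotation are gained at the cost of vibration, a gain of entropy that the free energy counts and the electronic energy does not.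

Taken in electronic energy, the reaction energy is -41.3 kcal/mol in the 3-furyl member's case and -44.2 kcal/mol in the 3-fluorophenyl member's, so that the 3-fluorophenyl member lies 2.9 kcal/mol lower.

The 3-furyl member's reaction energy in free energy amounts to -54.1 kcal/mol, the 3-fluorophenyl member's to -57.2 kcal/mol; the difference comes to 3.1 kcal/mol, and the lower value belongs to the 3-fluorophenyl member.

Run the 3-fluorophenyl member's reaction forwards and the 3-furyl member's backwards, on paper: the energy of that exchange is the 3-fluorophenyl member's reaction energy less the 3-furyl member's.

Between electronic energy and free energy the shifts in reaction energy are -12.8 kcal/mol for the 3-furyl member, -13.0 kcal/mol for the 3-fluorophenyl member; the difference was -2.9 kcal/mol and becomes -3.1 kcal/mol: a change of 0.2 kcal/mol.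

For 297 pairs from 203 reactions of the class, 0.4 kcal/mol is the median size of a difference's change, 12.7 kcal/mol that of a reaction energy's shift; in eight pairs out of ten the change is 0.8 kcal/mol or less; of 148 pairs with a lower member in electronic energy, that member is still the lower in free energy in 126, the other one in none, and the call is too close in 22; that count includes this pair.

If the pair is a new one of this class, estimate the difference in free energy by the one in electronic energy; eight times out of ten the two lie within 0.8 kcal/mol; the ranking is kept in 126 of 148 ranked pairs; single reaction energies are shifted at least twice as much, 12.7 kcal/mol against 0.4 kcal/mol in the median; agreement between the two settings is counted; the accuracy of the harmonic treatment is a separate matter.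

This pair: a change of 0.2 kcal/mol in the difference, within the 0.8 kcal/mol that covers eight pairs in ten; and the 3-fluorophenyl member keeps the lower reaction energy from electronic energy to free energy.

How often such an estimate holds was counted on some computed cases of the class; for further cases it may hold less often.

B3LYP-D3(BJ)/def2-SVP puts the electronic reaction energies too high: on the same geometries ωB97M-V/def2-TZVP gives -49.6 kcal/mol for the 3-furyl member and -53.3 kcal/mol for the 3-fluorophenyl member.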